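`C=C[C:6]#[N+:1][O-:8].C1C[C:7](=[O:9])C1`

What does one vinyl group on C6 do to the barrier of this ring closure? Let us put the reaction on the board with the group in place: `C=C[C:6]#[N+:1][O-:8].C1C[C:7](=[O:9])C1>>C=C[C:6]1=[N:1][O:8][C:7]2(CCC2)[O:9]1`. The other member has a hydrogen on that carbon, `[CH:6]#[N+:1][O-:8]`, and meets the same ketone, `[O:9]=[C:7]1CCC1`. We read the bonds off the drawing. C6-O9 and O8-C7 form, and the new ring holds five atoms: C6, N1, O8, C7 and O9. C6-N1 drops from a triple to a double bond, C7-O9 drops to a single bond, and C7 ends up shared between the four-membered ring and the new one. The vinyl group stands directly on C6, an atom that gains a bond, and nothing else differs between the two reactions.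

Three things are open for us. How does the barrier respond? Does the change stay at C6-O9, the bond on the substituted carbon, or does it reach O8-C7 across the ring? And where does the step end?

We begin with the barrier, and we fix the convention: barriers are counted from the separated molecules; unless something else is named they are given in electronic energy, in the gas phase, at ωB97M-V/def2-TZVP//B3LYP-D3(BJ)/def2-SVP. Going from the hydrogen member to the vinyl member lowers the barrier in electronic energy above the separated molecules at ωB97M-V/def2-TZVP//B3LYP-D3(BJ)/def2-SVP in the gas phase by 4.4 kcal/mol, from 16.4 kcal/mol to 12.0 kcal/mol.

Now we look at the two transition states, and for the bonds we need one more convention: the bond orders are of Wiberg's kind, in the IAO basis, at B3LYP-D3(BJ)/def2-SVP. The hydrogen member has 1.91 Å for C6-O9 and 2.19 Å for O8-C7 at the transition state of the hydrogen member. The vinyl member has 1.94 Å for C6-O9 and 2.14 Å for O8-C7 at the transition state of the vinyl member. We start on the carbon that carries the group: the two members are about the same in the C6-O9 distance and the mean share of their change in bond order that the two forming bonds have made, all at the transition state. Then we cross the ring to the carbonyl carbon: O8-C7 at the transition state of the vinyl member, 2.14 Å, is shorter than that bond at the transition state of the hydrogen member, 2.19 Å.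

How do the two new bonds stand against each other within each member? At the transition state of the hydrogen member, C6-O9 and O8-C7 are about equally far along, and at the transition state of the vinyl member, C6-O9 and O8-C7 are about equally far along. How evenly do they change? Here the synchronicity at the transition state of the vinyl member, 0.99, is larger than that at the transition state of the hydrogen member, 0.92. As for the place of the saddle point on the path, the transition state is early in both members.

And the end of the step? The reaction energy in electronic energy between the separate, relaxed molecules of the two sides at ωB97M-V/def2-TZVP//B3LYP-D3(BJ)/def2-SVP in the gas phase for the vinyl member, -39.8 kcal/mol, is lower than that for the hydrogen member, -37.4 kcal/mol.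

We take a final look at the barriers: the barrier in electronic energy above the separated molecules at B3LYP-D3(BJ)/def2-SVP in the gas phase for the vinyl member, 9.9 kcal/mol, is lower than that for the hydrogen member, 14.4 kcal/mol.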